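The bonds to be made and broken are read from the atom labels of the reaction `C/[CH:8]=[C:9](C)\[N:1]=[CH:4]/N>>C[CH:8]1[CH:4](N)[N:1]=[C:9]1C`. In this step, as in every member of its class, a carbon-carbon bond forms, a carbon-nitrogen single bond becomes a double bond, a carbon-carbon double bond becomes a single bond and a carbon-nitrogen double bond becomes a single bond; the members are steps that start from one molecule, all from a public data set and recomputed here. Of a structure only the changing bonds, and which of them have an atom in common, decide on membership; 10 non-hydrogen atoms is the largest member's size. The reactant `C/[CH:8]=[C:9](C)\[N:1]=[CH:4]/N` is one open chain, and its reacting atoms run in the sequence C8, C9, N1, C4: a double bond joins C8 to C9, a single bond joins C9 to N1, and a double bond joins N1 to C4. C8, at one end of this sequence, carries a methyl group and one hydrogen. C9 carries a second methyl group. N1 carries no substituent. C4, at the other end, carries an amino group and one hydrogen. The two end atoms are the ones that meet: C4-C8 forms, a new bond between two carbons. C9-C8 drops to a single bond. C4-N1 drops to a single bond. C9-N1 rises to a double bond. The product `C[C:9]1=[N:1][CH:4](N)[CH:8]1C` is a four-membered ring built from C8, C9, N1 and C4, with its one double bond between C9 and N1, and C4 and C8 are now saturated ring carbons. The geometries come from B3LYP-D3(BJ)/def2-SVP; the barriers, electronic energies in the gas phase, count from the minimum at the reactant end of the path. At B3LYP/def2-SVP this step's barrier is 55.0 kcal/mol, at B3LYP-D3(BJ)/def2-SVP 55.2 kcal/mol: a move by +0.2 kcal/mol. The class's own record, 289 steps computed alike: a median move of -0.3 kcal/mol, eight of ten from -0.8 kcal/mol to +0.1 kcal/mol: this step lies over the upper end of that span. The class's median move is small, -0.3 kcal/mol, so it is the allowance that counts; for a next step computed alike expect the barrier at B3LYP-D3(BJ)/def2-SVP within 0.5 kcal/mol of its barrier at B3LYP/def2-SVP plus the class's median: it held in eight of ten or more of these steps. Taken as it is, this step's barrier at B3LYP/def2-SVP misses the one at B3LYP-D3(BJ)/def2-SVP by 0.2 kcal/mol; adding the median gives 54.7 kcal/mol and leaves 0.5 kcal/mol: within the allowance; on this step the median added makes the miss larger, not smaller; the allowance is the longer of the span's two sides from the median, so a step beyond the end nearer the median can still lie within the allowance. This step is one of the 289 steps counted.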